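Which bonds are made and broken, and between which labelled atoms, in the step `C[C:9](=[O:4])[N:2](c1cccnc1)[SiH3:5]>>C/[C:9]([O:4][SiH3:5])=[N:2]\c1cccnc1`? Si5-O4 has to be made and Si5-N2 has to be broken. As drawn, from left to right, this step is a 1,3-shift of a silyl group from nitrogen to oxygen. The reactant is a silylated amide. Its nitrogen, N2, carries three groups: the silyl group through Si5, the carbonyl carbon C9, and a pyridine ring. Si5 bears three hydrogen atoms besides N2, and all three stay on it through the step. C9 bears a methyl group and is doubly bonded to O4. N2 and O4 are both attached to C9, so the old partner of the silyl group and its new one are the two ends of the three-atom chain N2, C9, O4. The pyridine ring has six ring atoms, five carbons and one nitrogen, and the ring carbon joined to N2 is separated from the ring nitrogen by one ring carbon. This ring and the methyl group on C9 carry no changed bond and are the same on both sides of the arrow. The other two changes lie inside the chain: N2-C9 rises to a double bond and C9-O4 drops to a single bond. The product is a silyl imidate, in which O4 now bears the silyl group and N2 bears the pyridine ring and its new double bond to C9. Counted from the reactant at its lowest located minimum: electronic energies, gas phase, geometries from B3LYP-D3(BJ)/def2-SVP throughout. At B3LYP/def2-SVP this step's barrier is 10.8 kcal/mol, at B3LYP-D3(BJ)/def2-SVP 12.0 kcal/mol: a move by +1.2 kcal/mol. In its class, 105 steps computed alike, the same change comes to +1.0 kcal/mol in the median and to between +0.5 kcal/mol and +1.4 kcal/mol in eight of ten: this step lies inside that span. The barrier at B3LYP/def2-SVP with the class's median added came within 0.5 kcal/mol of the barrier at B3LYP-D3(BJ)/def2-SVP in eight of ten or more of these steps: allow for as much on a next step of the class. This step's own sum, 11.8 kcal/mol, misses its barrier at B3LYP-D3(BJ)/def2-SVP by 0.2 kcal/mol: within the allowance; taken as it is, the barrier at B3LYP/def2-SVP misses that at B3LYP-D3(BJ)/def2-SVP by 1.2 kcal/mol; this step is itself among the 105 steps counted.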